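`C[C:5]1=[CH:9][CH:4]=[CH:6]C1.O=[N+]([O-])[CH:1]=[CH2:7]`

Six carbons make up the ring in which everything happens: C5, C9, C4 and C6 from one molecule, C1 and C7 from the other. To name them properly, partner A is `C[C:5]1=[CH:9][CH:4]=[CH:6]C1`, which bears C4, C5, C6 and C9, and partner B is `[CH2:7]=[CH:1][N+](=O)[O-]`, which bears C1 and C7. The whole change reads `C[C:5]1=[CH:9][CH:4]=[CH:6]C1.O=[N+]([O-])[CH:1]=[CH2:7]>>C[C@:5]12C[C@H:6]([CH:4]=[CH:9]1)[C@@H:1]([N+](=O)[O-])[CH2:7]2`.

Reading the drawn structures, two new bonds are needed. C5-C7 forms and C6-C1 forms, and these two links close the bicyclic product. Inside partner A, C5-C9 drops to a single bond and C4-C6 drops to a single bond, while C9-C4 rises to a double bond. In partner B, C7-C1 drops to a single bond. The substituents sit unevenly around this ring. C5 carries a methyl group, while C6 carries only hydrogen. C1 carries the nitro group, and C7 is a plain methylene end. In this exo approach the methyl-bearing carbon meets the methylene end, and the nitro-bearing carbon meets C6.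

How evenly do the two new bonds close at the saddle point? In the optimised structure C5-C7 at the transition state, 2.12 Å, is shorter than C6-C1, 2.34 Å. For reference, the finished product shows a C5-C7 distance of 1.57 Å at the product end of the path and a C6-C1 distance of 1.57 Å. A word on definitions before going on: charges are IAO charges and bond orders are Wiberg bond orders in the IAO basis, at B3LYP-D3(BJ)/def2-SVP. On that measure the bond order of C6-C1 at the transition state, 0.29, is smaller than that of C5-C7, 0.43. Where between the two ends does this geometry lie? By the calculation's criterion this is an early transition state, and the two forming bonds have made 37% of their change in bond order on average at the transition state. Is there any stop along the way? The computed profile says that the path has a single stage.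

Which partner hands over electrons as the two come together? The frontier orbitals give one view: the gap from the HOMO of partner B to the LUMO of partner A at B3LYP-D3(BJ)/def2-SVP, 7.7 eV, is larger than the gap from the HOMO of partner A to the LUMO of partner B at B3LYP-D3(BJ)/def2-SVP, 3.0 eV. The charges give another: partner A has given up 0.20 e of charge at the transition state.

Now the energies, and for these what follows is electronic energy at ωB97M-V/def2-TZVP on geometries from B3LYP-D3(BJ)/def2-SVP in the gas phase wherever nothing else is named, with each barrier counted from the separated molecules. How high is the climb to the saddle point? The calculation finds a barrier in electronic energy above the separated molecules at ωB97M-V/def2-TZVP//B3LYP-D3(BJ)/def2-SVP in the gas phase that comes to 11.4 kcal/mol. What does it cost to bend each molecule into shape? Here the 16.8 kcal/mol of electronic energy to distort partner A, the 10.6 kcal/mol of electronic energy to distort partner B and the electronic interaction energy of -22.5 kcal/mol between them add up to the barrier of 4.9 kcal/mol in electronic energy above the separated molecules at B3LYP-D3(BJ)/def2-SVP in the gas phase. And where does the step end? The product is reached with a reaction energy of -34.3 kcal/mol in electronic energy between the separate, relaxed molecules of the two sides at ωB97M-V/def2-TZVP//B3LYP-D3(BJ)/def2-SVP in the gas phase.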